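`O=[C:2]=[CH:5]F.COC(=O)OC[CH:1]=[O:3]>>COC(=O)OC[C@@H:1]1[C@H:5](F)[C:2](=O)[O:3]1`

`C[CH:5]=[C:2]=O.COC(=O)OC[CH:1]=[O:3]>>COC(=O)OC[C@@H:1]1[C@H:5](C)[C:2](=O)[O:3]1`

The pair shown is made of two reactions of a single class: from left to right as drawn, a [2+2] cycloaddition of a ketene with a carbonyl compound to a beta-lactone each time.

The same aldehyde stands on the left-hand side of both the fluoro member and the methyl member: C1 is its carbonyl carbon, O3 its carbonyl oxygen, and a methylene links C1 to a carbonate group. Beside it stands a ketene, with C2 as the central carbon and C5 as the end carbon. The right-hand side of each reaction is one molecule, built around a four-membered ring. Going round that ring as drawn, the atoms are C1, C5, C2 and O3, and O3 closes back onto C1. Two bonds form in both members: C5-C1 and C2-O3. C5-C2 drops to a single bond, so the carbon-carbon double bond of the ketene is gone. C1-O3 drops to a single bond, so the double bond of the aldehyde carbonyl is gone too.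

One group differs. The fluoro member carries a fluorine on C5, the methyl member a methyl group on C5. C5 is an atom whose bonds change, so the group sits directly on a reacting atom. On the left-hand side, that atom is the end carbon of the ketene. On the right-hand side, it is the ring carbon bonded to C1 and C2.

Either member's reaction energy is a difference between the separate, relaxed molecules of the two sides: right-hand side less left-hand side; neither the level nor the medium changes: each number is a reaction energy at B3LYP-D3(BJ)/def2-SVP in the gas phase; the same structures, optimised at B3LYP-D3(BJ)/def2-SVP, are used for both kinds of energy, and the harmonic frequencies come from that level; lower means further towards the negative; at 1.0 kcal/mol or less apart, two reaction energies are too close to call; each free energy is that of ideal gases at 1 atm and 298.15 K; where two molecules become one, the free motion of two is traded for vibration in one, and the entropy so lost puts the reaction energy in free energy above the electronic one.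

The fluoro member's reaction energy in electronic energy amounts to -44.8 kcal/mol, the methyl member's to -35.1 kcal/mol: a difference of 9.7 kcal/mol, and the fluoro member lies lower.

Taken in free energy, the reaction energy is -27.1 kcal/mol in the fluoro member's case and -16.9 kcal/mol in the methyl member's; the fluoro member's reaction energy is the lower of the two, by 10.2 kcal/mol.

The methyl member's reaction energy less the fluoro member's equals the energy of an exchange on paper, in which the methyl member's reaction runs forwards and the fluoro member's backwards.

The shifts from electronic energy to free energy are +17.7 kcal/mol (the fluoro member) and +18.2 kcal/mol (the methyl member); the difference between the two changes by 0.5 kcal/mol, from +9.7 kcal/mol to +10.2 kcal/mol.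

For 461 pairs from 357 reactions of the class, the median sizes are 18.1 kcal/mol for the shift of a reaction energy and 0.3 kcal/mol for the change of a difference; in eight pairs out of ten the change stays at 0.7 kcal/mol or less; a lower member can be named in electronic energy in 393 pairs: in free energy the same member is lower in 378, the other in none, and the call is too close in 15; this pair is part of that count.

If the pair is a new one of this class, take the difference as it stands in electronic energy and use that value in free energy: eight pairs out of ten stay within 0.7 kcal/mol; in 378 of the 393 ranked pairs the lower member stays the same; one reaction energy alone shifts by 18.1 kcal/mol in the median, at least double the 0.3 kcal/mol of a difference; the accuracy of the harmonic treatment is not what these counts test.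

For this pair the rule is off by 0.5 kcal/mol, a miss within the 0.7 kcal/mol that covers eight pairs in ten; and the fluoro member keeps the lower reaction energy from electronic energy to free energy.

How often such an estimate holds was counted on some computed cases of the class; for further cases it may hold less often.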